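`COc1ccc([C:9]2=[CH:6][S:8][C@@H:1]2C)cc1>>COc1ccc(/[C:9]([CH:6]=[S:8])=[CH:1]\C)cc1`

`CCC(=O)[C:9]1=[CH:6][S:8][C@H:1]1C>>CCC(=O)/[C:9]([CH:6]=[S:8])=[CH:1]\C`

Each of the two reactions drawn here, read from left to right, is a four-electron ring opening of a 2H-thiete. The 4-methoxyphenyl member and the propanoyl member share one core. Each reactant holds a four-membered ring of one sulfur and three carbons, with one carbon-carbon double bond in the ring. The ring atoms run C1, S8, C6, C9 and back to C1, and the ring double bond lies between C6 and C9. C6 bears one hydrogen, and C1, a stereocentre, bears one hydrogen and a methyl group. In both members S8-C1 breaks and the ring opens. S8-C6 rises to a double bond, C9-C1 rises to a double bond, and C6-C9 drops to a single bond. The one group that is changed sits on C9: in the 4-methoxyphenyl member it is an aryl ring with its methoxy group para to C9, and in the propanoyl member it is an acyl chain joined to C9 through its carbonyl carbon. C9 is itself an atom of the ring, and it stands next to C1, one end of the bond that breaks. Each product is an open-chain thioaldehyde with the chain S8, C6, C9, C1, and C1 keeps its methyl group.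

Each structure is optimised at B3LYP-D3(BJ)/def2-SVP, and the harmonic frequencies are computed on it at the same level; a barrier means, for both members, the height above the reactant at its lowest located minimum; two barriers that lie 1.0 kcal/mol or less apart count as too close to call; the barriers are given at B3LYP-D3(BJ)/def2-SVP, in the gas phase, all of them; the free energies are for 298.15 K, each molecule taken as an ideal gas at 1 atm. The 4-methoxyphenyl member's barrier stands at 22.3 kcal/mol and the propanoyl member's at 20.3 kcal/mol in electronic energy; the propanoyl member's is the lower by 2.0 kcal/mol. The barriers in free energy are 20.8 kcal/mol for the 4-methoxyphenyl member and 18.9 kcal/mol for the propanoyl member; the propanoyl member's is the lower by 1.9 kcal/mol. The barriers move by -1.5 kcal/mol for the 4-methoxyphenyl member and by -1.4 kcal/mol for the propanoyl member between electronic energy and free energy; the gap, the propanoyl member's barrier less the 4-methoxyphenyl member's, goes from -2.0 kcal/mol to -1.9 kcal/mol: a move of 0.1 kcal/mol. Taking the counted pairs of the class together, 114 pairs of 91 reactions, a barrier's move has a median size of 1.2 kcal/mol, a gap's move one of 0.2 kcal/mol, and eight of ten gaps move by no more than 0.5 kcal/mol; among the 72 pairs with a called gap in electronic energy the order is the same in free energy for 69, the other way round for none and too close to call for 3; this pair is one of those counted. As for a further pair of this class, the gap in electronic energy carries over to free energy as it is, within 0.5 kcal/mol in eight cases of ten; a single barrier is another matter: its median move, 1.2 kcal/mol, is at least twice the gap's, 0.2 kcal/mol; none of these numbers says how accurate the harmonic treatment is. This pair's own move of the gap, 0.1 kcal/mol, lies within the 0.5 kcal/mol that covers eight cases of ten; the order of the two holds, with the propanoyl member the lower in electronic energy as in free energy.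

How often such an estimate holds was counted on some computed cases of the class; for further cases it may hold less often.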